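`[CH:4]#[N+:2][NH-:6].COC(OC)[CH:9]=[CH2:8]`

The ring where the bonds change has five atoms, C4, N2, N6, C9 and C8, and it comes from this reaction: `[CH:4]#[N+:2][NH-:6].COC(OC)[CH:9]=[CH2:8]>>COC(OC)[C@H:9]1[NH:6][N:2]=[CH:4][CH2:8]1`. As drawn, from left to right, this step is a 1,3-dipolar cycloaddition of a nitrile imine to an alkene. On the left stand two small molecules. The first, `[CH:4]#[N+:2][NH-:6]`, is the bare parent of its family: a chain of three heavy atoms with one hydrogen on C4 and one on N6, a triple bond from C4 to N2, a formal plus charge on N2 and a formal minus charge on N6. The second, `[CH2:8]=[CH:9]C(OC)OC`, is a terminal alkene and an acetal: C8 is a methylene end, double-bonded to C9, and C9 carries the dimethoxymethyl group. On the right stands one molecule, `COC(OC)[C@@H:9]1[CH2:8][CH:4]=[N:2][NH:6]1`, a pyrazoline. Two bonds form: C4-C8 joins the carbon end of the chain to the methylene end of the alkene, and N6-C9 joins the nitrogen end to the substituted alkene carbon. C4-N2 drops to a double bond, and C8-C9 drops to a single bond. The formal charges on N2 and N6 are gone from the drawing, and the product is neutral at every atom. C9 is a stereocentre in the product, drawn as one of its two mirror forms.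

A single level serves throughout, B3LYP-D3(BJ)/def2-SVP in the gas phase, for geometries and harmonic frequencies too; in this class two molecules become one; both reaction energies are differences between the separate, relaxed molecules of the two sides, product side less reactant side; 298.15 K, every species an ideal gas at 1 atm. The electronic reaction energy of this step, -68.2 kcal/mol, becomes -48.6 kcal/mol in free energy: the correction amounts to +19.6 kcal/mol. +14.8 kcal/mol is the entropy term by itself: two freely moving molecules have become one, which trades translation and rotation for vibration; beside the entropy term stands +4.8 kcal/mol of zero-point energy and thermal enthalpy. For the 22,021 computed steps of whatever class in which two molecules become one, the largest with 28 non-hydrogen atoms, the middle one of the corrections is +18.1 kcal/mol; four in five stay between +16.1 kcal/mol and +19.7 kcal/mol; for a similar step of a class not counted here: add 18.1 kcal/mol to its electronic reaction energy; margin 2.0 kcal/mol. That count is mostly of cycloadditions, though, and a whole class of any kind can lie outside its margin, often at about 15 kcal/mol. Among 324 counted steps of this class the median correction is +19.0 kcal/mol; +18.1 kcal/mol to +20.4 kcal/mol holds four in five; this step lies inside that range. Knowing the class sharpens the estimate: add 19.0 kcal/mol to the electronic reaction energy of a further step to reach the one in free energy, margin 1.4 kcal/mol, as far as that range reaches from the median; a margin here is on the correction alone, not on the reaction energy's own accuracy. This step by the coarser rule: -50.1 kcal/mol, against -48.6 kcal/mol from the calculation, a gap of 1.5 kcal/mol, inside that rule's margin of 2.0 kcal/mol. The class's rule, worked likewise: -68.2 kcal/mol plus 19.0 kcal/mol gives -49.2 kcal/mol, 0.6 kcal/mol from the computed -48.6 kcal/mol, inside the class's margin of 1.4 kcal/mol; on this step the class's rule is the closer of the two.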